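`O=[N+]([O-])[C:2]([CH2:6][O:8][CH:5]=[CH2:9])=[CH2:4]`

I start with the ring of six reacting atoms: C9, C5, O8, C6, C2, C4. In `O=[N+]([O-])[C:2]([CH2:6][O:8][CH:5]=[CH2:9])=[CH2:4]` five of the six links are already there. C9 is double-bonded to C5, C5 is tied to O8, O8 to C6, C6 to C2, and C2 is double-bonded to C4. The open side lies between C9 and C4.

Now I move the bonds. C9-C4 forms. O8-C6 breaks. C5-O8 rises to a double bond, and that gives me the aldehyde. C6-C2 rises to a double bond. C9-C5 drops to a single bond. C2-C4 drops to a single bond. The nitro group stays on C2 throughout. I land on `O=[N+]([O-])[C:2](=[CH2:6])[CH2:4][CH2:9][CH:5]=[O:8]`. One bond forms, one breaks, and the reacting atoms meet in a chair.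

How high is the saddle point? And which of the several possible numbers do I mean when I say "the barrier"? I fix the convention before I quote anything: energies are given in electronic energy at ωB97M-V/def2-TZVP//B3LYP-D3(BJ)/def2-SVP in the gas phase, unless something else is named, and a barrier is counted from the reactant at its lowest located minimum.

On that footing the calculation finds a 28.4 kcal/mol barrier in electronic energy above the reactant at its lowest located minimum at ωB97M-V/def2-TZVP//B3LYP-D3(BJ)/def2-SVP in the gas phase. That is my starting number, the bare one.

Next I let the nuclei vibrate. With that correction, going from electronic energy to electronic energy with zero-point energy at B3LYP-D3(BJ)/def2-SVP in the gas phase moves the barrier, counted from the reactant at its lowest located minimum, by 0.9 kcal/mol, which counts as about the same. The climb is then a 27.5 kcal/mol barrier in electronic energy with zero-point energy above the reactant at its lowest located minimum at ωB97M-V/def2-TZVP//B3LYP-D3(BJ)/def2-SVP in the gas phase.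

Thermal terms come next. Here going from electronic energy to enthalpy at B3LYP-D3(BJ)/def2-SVP in the gas phase lowers the barrier, counted from the reactant at its lowest located minimum, by 1.4 kcal/mol. The computed value is a 26.9 kcal/mol barrier in enthalpy above the reactant at its lowest located minimum at ωB97M-V/def2-TZVP//B3LYP-D3(BJ)/def2-SVP in the gas phase.

Now the free energy. The free energy of activation is the difference in free energy between the saddle point and the reactant, and it is the quantity that enters the rate constant. For this step, going from electronic energy to free energy (harmonic, 1 atm) at B3LYP-D3(BJ)/def2-SVP in the gas phase moves the barrier, counted from the reactant at its lowest located minimum, by 0.3 kcal/mol, which counts as about the same. I write down a 28.6 kcal/mol barrier in free energy (harmonic, 1 atm) above the reactant at its lowest located minimum at ωB97M-V/def2-TZVP//B3LYP-D3(BJ)/def2-SVP in the gas phase.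

What happens if the low modes are handled differently? In that treatment, going from electronic energy to free energy (low modes after Grimme, 1 atm) at B3LYP-D3(BJ)/def2-SVP in the gas phase moves the barrier, counted from the reactant at its lowest located minimum, by 0.1 kcal/mol, which counts as about the same. The optimised structures then yield a 28.3 kcal/mol barrier in free energy (low modes after Grimme, 1 atm) above the reactant at its lowest located minimum at ωB97M-V/def2-TZVP//B3LYP-D3(BJ)/def2-SVP in the gas phase.

One choice remains, the standard state. Does it move a step in which one molecule becomes one molecule? With the harmonic modes I get a 28.6 kcal/mol barrier in free energy (harmonic, 1 M) above the reactant at its lowest located minimum at ωB97M-V/def2-TZVP//B3LYP-D3(BJ)/def2-SVP in the gas phase. With the other treatment of the low modes I end at a 28.3 kcal/mol barrier in free energy (low modes after Grimme, 1 M) above the reactant at its lowest located minimum at ωB97M-V/def2-TZVP//B3LYP-D3(BJ)/def2-SVP in the gas phase.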